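`C[C:8]#[N+:3][CH2-:2].C1CO[CH:1]=[CH:7]C1>>C[C:8]1=[N:3][CH2:2][C@@H:1]2OCCC[C@H:7]12`

`CC[C:8]#[N+:3][CH2-:2].C1CO[CH:1]=[CH:7]C1>>CC[C:8]1=[N:3][CH2:2][C@@H:1]2OCCC[C@H:7]12`

The two reactions shown share their class: either one, taken from left to right as drawn, is a 1,3-dipolar cycloaddition of a nitrile ylide to an alkene.

The methyl member and the ethyl member share one alkene, a six-membered ring containing one oxygen atom, with its double bond between C1 and C7 and the ring oxygen on C1. On the left-hand side this alkene stands beside a nitrile ylide, whose chain runs from C8 through N3 to C2, with a carbon-nitrogen triple bond, a positive charge on N3 and a negative charge on the methylene end C2. The right-hand side of each reaction is a single molecule without formal charges, in which a five-membered ring is fused to a six-membered ring. Its new bonds are C8-C7 and C2-C1. C7-C1 drops to a single bond, and the carbon-nitrogen triple bond has become a double bond. The one group that is changed stands on C8: the methyl member carries a methyl group there, the ethyl member an ethyl group. On the left-hand side this group sits directly on C8, an atom of the triple bond. On the right-hand side it sits on the same atom, now the carbon of the double bond to N3 and an end of the new bond to C7.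

One definition serves both members: right-hand side less left-hand side, taken between the separate, relaxed molecules of the two sides; the structures of reactants and products were optimised once, in the gas phase, and both media use them; only the medium changes; the reaction energies stay electronic and at B3LYP-D3(BJ)/def2-SVP; reaction energies are ranked with their signs, the more negative being the lower, and not ranked at 1.0 kcal/mol or less apart.

In the gas phase the methyl member shows a reaction energy of -65.3 kcal/mol, the ethyl member one of -68.3 kcal/mol: the ethyl member is lower in reaction energy by 3.0 kcal/mol.

Taken in a conductor-like polarizable continuum model of toluene, the reaction energy is -65.4 kcal/mol in the methyl member's case and -68.4 kcal/mol in the ethyl member's: the ethyl member is lower in reaction energy by 3.0 kcal/mol.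

The difference, the ethyl member's reaction energy less the methyl member's, is what a formal exchange would cost or give: the ethyl member's reaction forwards together with the methyl member's backwards.

The shifts from the gas phase to the conductor-like model of toluene are -0.1 kcal/mol (the methyl member) and -0.1 kcal/mol (the ethyl member); the difference is -3.0 kcal/mol both times: unchanged to the tenth.

For this class the count runs over 328 pairs, which draw on 315 reactions: one reaction energy shifts by 0.3 kcal/mol and a pair's difference by 0.2 kcal/mol (median sizes); in eight pairs out of ten the difference changes by 0.3 kcal/mol at most; for the 225 pairs that can be ranked in the gas phase, the ranking in the conductor-like model of toluene is the same in 220, reversed in none and too close to call in 5; the pairs counted for the class include this pair.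

Given a further pair from this class, no correction is applied: the difference in the gas phase is taken over in the conductor-like model of toluene, and eight times out of ten that misses by 0.3 kcal/mol or less; the lower member stays the lower in 220 of 225 pairs that can be ranked; for a single reaction energy the median shift is 0.3 kcal/mol: above a difference's 0.2 kcal/mol, yet under twice that; the 0.3 kcal/mol reflects how the differences scatter, not how accurate the continuum model is.

In this pair the difference is the same to the tenth at both settings, within the rule's 0.3 kcal/mol; the ethyl member stays the lower member, in the gas phase and in the conductor-like model of toluene.

How often such an estimate holds was counted on some computed cases of the class; for further cases it may hold less often.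

With the geometries unchanged, a better level, ωB97M-V/def2-TZVP, gives gas-phase reaction energies of -72.9 kcal/mol for the methyl member and -75.2 kcal/mol for the ethyl member.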